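What could the forecaster see? It had the drawn reaction, the bonds that change, and the question of how high the barrier stands and how long two of those bonds are at the transition state. It had no energy and no distance. The reaction as drawn is `CC(C)(C)O[C@@:1](Oc1ccccc1)([N@@H+:2]1CC[C@@]2(N3CCCC3)C[C@H](c3ccc(Cl)cc3)[C@@H]1[C@H](c1ccc(Cl)cc1)C2)[O-:4].c1cc[c:6]([nH:9]c1)=[O:5]>>[C@H]12[N:2](CC[C@](C[C@@H]2c2ccc(cc2)Cl)(N2CCCC2)C[C@H]1c1ccc(Cl)cc1)[C@:1]([OH:4])(Oc1ccccc1)OC(C)(C)C.[n:9]1cccc[c:6]1[OH:5]`.

In kind, the step is a proton relay through 2-pyridone which converts a zwitterionic tetrahedral adduct into the neutral form.

What can be read off the drawing? In the substrate, C1 bears a tert-butoxy oxygen, a phenoxy oxygen, O4 with a formal negative charge, and N2, which carries H2 and a formal positive charge. In the pyridone, N9 carries H9 and C6 is double-bonded to O5. Between the two sides, O4-H9 and H2-O5 form, while N2-H2 and N9-H9 break.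

What would somebody reason from these structures alone? The forecaster reasoned that separated charges on atoms bonded to the same carbon should make the reactant very high in energy in the gas phase. It argued that neutralising them should give a large driving force, and it judged that this force would outweigh the cost of moving the pyridone to its hydroxy tautomer. The forecaster pictured both protons as pre-organised in the reactant. It expected little heavy-atom motion to be needed, and it concluded that the barrier should be kept down. For the geometry, the forecaster reasoned that the alkoxide at O4 should lead by pulling H9 from N9. It expected the developing negative charge on the pyridone to make O5 more basic toward H2. It therefore expected N9-H9 to be clearly stretched at the saddle point. It also expected H2 to be roughly shared between N2 and O5, with the forming H2-O5 distance fairly long.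

Before any energy can be weighed, what does it refer to? Here, the scale is gas-phase electronic energy, from the reactant-side minimum; at the reactant end the molecules form one complex.

The structures and energies are those of a neural network potential, OrbMol v2.

How high is the climb, then? The computation returns a barrier of 8.1 kcal/mol. The blind forecast of 3.0 kcal/mol for the barrier proved 5.1 kcal/mol too low. A single arrangement and conformer of the partners was followed, and a lower one is not ruled out.

What about the balance of the step as a whole? This step carries a 2.7 kcal/mol reaction energy, between the path's two minima, where the products stay together as one complex.

Distances need a reference too, so what do the bonds to H2 and H9 measure in the outer pictures? The reactant has N2-H2 of length 1.04 Å in the path's first minimum and N9-H9 at 1.04 Å at the path's reactant end. The product has an O4-H9 length of 1.00 Å at the product end and H2-O5 at 1.00 Å at the product end of the path.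

What does a second measure add at the transition state? Here, bond orders are Wiberg values, taken from GFN2-xTB. The computed structure shows O4-H9 with a bond order of 0.67 at the saddle and N2-H2 with a bond order of 0.53. The two heavy-atom bonds on the list appear as C1-O4 with a bond order of 1.08 and O5-C6 with a bond order of 1.30.

Now the bond to H9 on the pyridone side, which has to be looked at by itself. The same structure has N9-H9 with a bond order of 0.18 and N9-H9 at 1.54 Å at the saddle point. The forecast of 1.28 Å for N9-H9 lay 0.26 Å too short.

How do the two bonds of N2 and N9 compare in that picture? N2-H2 at the transition state, 1.21 Å, is shorter than N9-H9, 1.54 Å.

And what of H2 on the side of O5? The computed saddle point has H2-O5 with a bond order of 0.35 in the transition state and H2-O5 at 1.30 Å in the transition state. The forecast of 1.32 Å for H2-O5 proved 0.02 Å too long. The potential approximates ωB97M-V in def2-TZVPD. The energy of the saddle point was lowered by three tenths of a kcal/mol, to agree with DFT on similar steps. Zero-point energy is left out of the electronic energies, and a hydrogen moves in this step.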